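Notes to self on this rearrangement, starting from the drawing. The reactant is `C[C@@](O)(C=O)ON`, with labels `C[C@:9](O)([O:4]N)[CH:5]=[O:6]`. C9 is a quaternary carbon that carries four things: a methyl group, a hydroxyl group, the aminooxy group through O4, and the aldehyde carbon C5. C5 bears one hydrogen and the carbonyl oxygen O6. O4 is bonded to C9 on one side and to the amino nitrogen on the other. The product is `C[C@@:9]1(O)[O:6][C@H:5]1[O:4]N`. In it C9, C5 and O6 make a three-membered ring, and the aminooxy group now stands on C5.

Bookkeeping of the bonds. C9-O4 breaks. C5-O4 forms. C9-O6 forms, which closes the oxirane. C5-O6 drops to a single bond. The reacting atoms C9, O4, C5 and O6 make up a ring of four atoms at the transition state.

What one would expect from the structures alone, retold from a blind forecast. The forecaster pictured a displacement at C9 by the carbonyl oxygen with the aminooxy oxygen as leaving group. The forecaster reasoned that the hydroxyl group on C9 could feed electron density into C9 as the bond to O4 stretches. It reasoned that the methyl group would help as well and that the weak oxygen-nitrogen link would make O4 a fair leaving group. The leaving-group bond was therefore expected to loosen before O6 could come within bonding distance of C9. Against this the forecaster argued that a carbonyl oxygen should be a poor nucleophile and that a three-membered ring should be costly to make. It reasoned that nothing in the medium would steady separated charge, so the barrier was expected to be large. The forecaster thought the transition state would look like the charge-separated product side and so would be late. The forecaster pictured a distinct second phase behind the saddle point, in which O4 would finally attach to C5.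

Now along the path, from the reactant end. Conventions once, for later reading: energies are given in electronic energy at B3LYP-D3(BJ)/def2-SVP in the gas phase, unless something else is named, and a barrier is counted from the minimum at the reactant end of the path. Also, charges are IAO charges and bond orders are Wiberg bond orders in the IAO basis.

The thing to look at on the way up is where O4 stands between its old carbon and its new one, and whether O6 has moved toward C9. In the calculation, at 25% of the stretch of the path in which the bonds change the electronic energy at B3LYP-D3(BJ)/def2-SVP in the gas phase is 35.3 kcal/mol above the minimum at the reactant end of the path, with C5-O4 at 2.02 Å (bond order 0.19), C9-O6 at 2.36 Å (0.07), C9-O4 at 1.96 Å (0.51).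

Next question: where is the top, and what do the same three contacts look like there? The computed path has its summit here: at 52% of that stretch the energy is 52.8 kcal/mol, with C5-O4 at 1.58 Å (bond order 0.64), C9-O6 at 2.26 Å (0.21), C9-O4 at 2.24 Å (0.18).

How high is that as a barrier? The path's own level puts it at a barrier of 52.8 kcal/mol in electronic energy above the minimum at the reactant end of the path at B3LYP-D3(BJ)/def2-SVP in the gas phase. A single-point check on the same geometries comes out as a barrier of 55.0 kcal/mol in electronic energy above the minimum at the reactant end of the path at ωB97M-V/def2-TZVP//B3LYP-D3(BJ)/def2-SVP in the gas phase. On the height, the blind forecast of 40.0 kcal/mol for the barrier in electronic energy above the minimum at the reactant end of the path at B3LYP-D3(BJ)/def2-SVP in the gas phase came out 12.8 kcal/mol too low.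

Do the bonds change one by one? For the pair at C9: the blind forecast that C9-O4 would change before C9-O6 along the path holds: along the path C9-O4 changes before C9-O6. And where does the migrating oxygen's new bond come in? Along the path C5-O4 lags behind C9-O4, and along the path C5-O4 changes before C9-O6.

As to the place of the saddle point, the blind forecast that the transition state would be late does not hold: judged by how far the bond changes have come, the transition state is central.

The forecast that the path would run in two stages does not hold: the path has a single stage.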